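A: How high is the barrier to turning the aryl ring on this pyrazole?

B: Begin with the drawing: `c1c(cccc1)-c1[n:1][n:2]([c:8](c1C=O)/[N:3]=C/N(C)C)-[c:4]1[cH:7]ccc[c:6]1[Cl:9]`

A: The pyrazole ring carries a formyl group and a phenyl group on adjacent carbons, and C8 next to them holds N3, which opens a chain ending in a dimethylamino group. N2 holds the chlorophenyl ring through N2-C4, and that bond is the moving part.

B: No bond forms or breaks: this is the passage of two linked aromatic rings through a common plane.

A: Of the four atoms beside the axis, N1 is bare, C8 bears a nitrogen substituent, C7 bears a hydrogen and C6 bears a chlorine. Going through the plane brings C8 past C7 and N1 past C6.

B: What supplied the numbers for this motion?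

A: OrbMol v2 (a neural network potential) gave both energies and geometries.

B: The forecaster, shown only the drawing and the motion, reasoned that the rings began strongly twisted, because the chlorine and the substituent on C8 could not both sit near the plane and conjugation across N2-C4 was too weak to resist. The forecaster judged this flat form the easier planar passage, with the chlorine going past the small N1 rather than the crowded C8 side. A real cost remained, as the lone pairs of Cl9 pressed against the lone pair of N1 and H7 was pushed against N3. Yet the forecaster thought the chain on N3 could point towards the formyl side and leave the lone pair of N3 near H7, making that contact partly attractive. Splaying of the angles at C4 and N2, bending of the amidine and regained conjugation between the rings were counted as further relief. The forecaster settled on a modest barrier, above that of an unsubstituted aryl pyrazole and far below that of the chlorine-past-amidine passage.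

A: Now for the calculation itself. The potential was fitted to ωB97M-V in def2-TZVPD.

B: How does the geometry travel along the path?

A: The angle between the two ring planes goes from about 65° at the outset to 1° at the top and to about 65° at the finish. For the twist at the start the guess, 65°, equals what was computed. The torsion C8-N2-C4-C6 is 180° at the top. At the top N2-C4 measures 1.43 Å; it is 1.42 Å at the outset and 1.42 Å at the finish. The angle N2-C4-C7 keeps the value 119° from start to end.

B: Which atoms meet as the rings pass?

A: At the top, where C8 meets C7, N3···H7 is down to 2.06 Å. On the edge where N1 faces C6, the closest contact at the top is N1···Cl9 at 2.82 Å.

B: What else moves along with the aryl ring?

A: A turn about N3-C8 comes with the motion.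

B: Back to the opening question, then: how high is it?

A: The measure is gas-phase electronic energy, from the first minimum. The path crosses a saddle point 11.3 kcal/mol above the start. The barrier is that of one initial conformer.

B: Set that beside the forecast.

A: On the barrier the forecaster said 5.0 kcal/mol, which is 6.3 kcal/mol too low.

B: How do the two ends compare?

A: The end minus the start comes to 0.7 kcal/mol, and the two count as level. Only this passage was computed, not the one that brings C8 past C6.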